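What does a trimethylsilyl group on the diazo carbon do to the barrier of a diazo compound's cycloaddition to an alkyne, and what differs at the transition state?

In `[CH2:8]=[N+:3]=[N-:1].FC(F)[C:7]#[CH:2]>>FC(F)[C:7]1=[CH:2][N:1]=[N:3][CH2:8]1` the diazo carbon C8 of `[CH2:8]=[N+:3]=[N-:1]` carries two hydrogens, and the alkyne `[CH:2]#[C:7]C(F)F` carries a difluoromethyl group on C7 and a hydrogen on C2. This is the hydrogen member. The trimethylsilyl member starts from `C[Si](C)(C)[CH:8]=[N+:3]=[N-:1]` and the same alkyne, with the silyl group in place of one hydrogen on C8. That atom gains a bond: two bonds form, C8-C7 and N1-C2. As drawn, C8-N3 drops to a single bond, and C7-C2 goes from a triple to a double bond.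

From these structures the forecaster reasoned that silicon would push electron density into C8. It expected this electronic gain to be small, since C8 would attack the less electrophilic end of the alkyne. The forecaster pictured the silyl and difluoromethyl groups on adjacent atoms of the forming ring. It thought this closeness would carry a penalty that the hydrogen member would escape. It concluded that this penalty would outweigh the electronic gain. The hydrogen member should therefore have the lower barrier, and the forecaster guessed a definite size for the gap.

Unless something else is named, barriers are counted from the separated molecules and given in electronic energy, in the gas phase, at ωB97M-V/def2-TZVP//B3LYP-D3(BJ)/def2-SVP. The blind forecast that the hydrogen member would have the lower barrier holds: the barrier in electronic energy above the separated molecules at ωB97M-V/def2-TZVP//B3LYP-D3(BJ)/def2-SVP in the gas phase for the trimethylsilyl member, 11.8 kcal/mol, is higher than that for the hydrogen member, 10.7 kcal/mol. On the size of the gap, the blind forecast of 2.5 kcal/mol for the gap by which the hydrogen member would lie below the other, both barriers taken in electronic energy above the separated molecules at ωB97M-V/def2-TZVP//B3LYP-D3(BJ)/def2-SVP in the gas phase, came out 1.4 kcal/mol too large, which counts as a hit. In the calculation, the barrier in electronic energy above the separated molecules at ωB97M-V/def2-TZVP//B3LYP-D3(BJ)/def2-SVP in the gas phase of the trimethylsilyl member lies 1.1 kcal/mol above that of the hydrogen member.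

Now the transition state of each member. The silyl group stands on C8. The bond to ask about next is C8-C7, which closes at that atom. The optimised structures have C8-C7 measuring 2.21 Å at the transition state of the hydrogen member and C8-C7 measuring 2.24 Å at the transition state of the trimethylsilyl member. N1-C2 forms at the terminal nitrogen, two bonds away from C8. N1-C2 at the transition state of the hydrogen member, 2.39 Å, is longer than that bond at the transition state of the trimethylsilyl member, 2.29 Å.

How far have the two new bonds come? By bond order is meant the Wiberg bond order in the IAO basis, at B3LYP-D3(BJ)/def2-SVP. By that measure, the two members are about the same in the share of its change in bond order that C8-C7 has made and the share of its change in bond order that N1-C2 has made, all at the transition state. Along the path as a whole, the transition state is early in both members.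

Both paths end at a five-membered ring, `FC(F)C1=CN=NC1` and `C[Si](C)(C)[C@@H]1N=NC=C1C(F)F`. The reaction energy in electronic energy between the separate, relaxed molecules of the two sides at ωB97M-V/def2-TZVP//B3LYP-D3(BJ)/def2-SVP in the gas phase for the trimethylsilyl member, -61.7 kcal/mol, is lower than that for the hydrogen member, -60.5 kcal/mol. For comparison, the barrier in electronic energy above the separated molecules at B3LYP-D3(BJ)/def2-SVP in the gas phase for the trimethylsilyl member, 5.3 kcal/mol, is lower than that for the hydrogen member, 7.1 kcal/mol.

Which distance at the transition state goes along with the barrier in this pair?

In this pair the lower barrier in electronic energy above the separated molecules at ωB97M-V/def2-TZVP//B3LYP-D3(BJ)/def2-SVP in the gas phase goes with the longer N1-C2 distance at the transition state.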